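In `CCO/[CH:1]=[CH:4]/[O:9][CH2:3]/[CH:8]=[CH:5]/C>>CCO[C@@H:1]([C@@H:5](C)[CH:8]=[CH2:3])[CH:4]=[O:9]` an ethoxy group sits on C1 and a methyl group sits on C5, and these two carbons are the ends of the reacting chain. The step drawn here, read from left to right, is a Claisen-type [3,3]-sigmatropic rearrangement of an allyl vinyl or allyl aryl ether, sulfide or amine.

The reactant is an open-chain ether with two carbon-carbon double bonds, both drawn trans. The chain runs C1, C4, O9, C3, C8, C5. C1 carries the ethoxy oxygen and one hydrogen, and its double bond goes to C4, which carries one hydrogen and the bridging oxygen O9. On the other side of O9 stands C3, a methylene carbon with two hydrogens. C3 is bonded to C8, which carries one hydrogen and is double-bonded to C5. C5 carries one hydrogen and the methyl group.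

Reactant and product hold the same atoms, so this is a change within one molecule. One bond forms and one breaks: C1-C5 forms and O9-C3 breaks. C4-O9 rises to a double bond, and so does C3-C8. C1-C4 drops to a single bond, and so does C8-C5. The ethoxy and methyl groups keep their bonds to C1 and C5 in the same step. At the saddle point the six reacting atoms make a ring with a boat shape.

New in the product are an aldehyde group, with C4 as its carbon and O9 as its oxygen, and a vinyl group, with C3 as its methylene end. The new bond C1-C5 joins two stereocentres: C1 bears the ethoxy group, a hydrogen and the aldehyde carbon, while C5 bears the methyl group, a hydrogen and the vinyl group.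

The geometries come from B3LYP-D3(BJ)/def2-SVP; the barriers, electronic energies in the gas phase, count from the reactant at its lowest located minimum. 24.4 kcal/mol at B3LYP-D3(BJ)/def2-SVP, 23.6 kcal/mol at B3LYP-D3(BJ)/def2-TZVP: this step's barrier moves by -0.8 kcal/mol between the two. Its class, 2,091 steps computed alike, has a median of -1.3 kcal/mol for that change, with eight of ten from -2.2 kcal/mol to -0.1 kcal/mol: this step lies inside that span. What to allow for on a next step of this class computed alike: 1.2 kcal/mol around the barrier at B3LYP-D3(BJ)/def2-SVP with the class's median added, as in eight of ten or more of these steps. This step's own sum, 23.1 kcal/mol, misses its barrier at B3LYP-D3(BJ)/def2-TZVP by 0.5 kcal/mol: within the allowance. B3LYP-D3(BJ)/def2-TZVP puts this step's barrier too low: on the same geometries ωB97M-V/def2-TZVP gives 33.0 kcal/mol.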